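The groups at the reacting atoms can be read off the reaction as drawn: `O=C1CC[N+:3](=[CH2:7])[N-:9]1.CS[C:8]#[C:1]C>>CS[C:8]1=[C:1](C)[N:9]2C(=O)CC[N:3]2[CH2:7]1`. As drawn, from left to right, this step is a 1,3-dipolar cycloaddition of an azomethine imine to an alkyne. In `[CH2:7]=[N+:3]1CCC(=O)[N-:9]1` a five-membered ring holds two adjacent nitrogens, N3 and N9, along with a carbonyl carbon and two methylene carbons. N3 bears the formal positive charge and is joined by a double bond to C7, an exocyclic methylene carbon. N9 bears the formal negative charge and is bonded to N3 and to the carbonyl carbon. In `C[C:1]#[C:8]SC` the triple bond C8-C1 carries a methylthio group on C8 and a methyl group on C1. Two bonds form: C7-C8 and N9-C1. C7-N3 drops to a single bond, and C8-C1 is a double bond in the product `CS[C:8]1=[C:1](C)[N:9]2C(=O)CC[N:3]2[CH2:7]1`. There a second five-membered ring contains C7, C8, C1, N9 and N3, and it shares both nitrogens with the ring of the reactant. C7 is a methylene carbon between N3 and C8, and neither nitrogen bears a formal charge. The structures are the gas-phase ones throughout, and a solvent model is laid on them in single-point calculations; barriers are told in electronic energy, at B3LYP-D3(BJ)/def2-SVP; a barrier is counted from the separated molecules. In the gas phase this step's barrier is 2.8 kcal/mol; in a conductor-like polarizable continuum model of acetonitrile it is 8.9 kcal/mol: the change of medium shifts the barrier by +6.1 kcal/mol. Among the steps counted for the class, 187 in all, the shifts centre on a median of +3.1 kcal/mol, with eight of ten inside +1.7 kcal/mol to +5.7 kcal/mol; this step belongs to those counted and lies above that span. Where a further step of this class comes in, add 3.1 kcal/mol to its barrier in the gas phase to estimate the one in the conductor-like model of acetonitrile; the margin that goes with the estimate is 2.6 kcal/mol (so far does the span reach from its median); such a margin leaves the continuum model's own error aside; at 2.6 kcal/mol the margin is over half of the median's 3.1 kcal/mol: the rule says which way the barrier shifts rather than how far. For the step at hand, 2.8 kcal/mol plus 3.1 kcal/mol gives 5.9 kcal/mol; in the conductor-like model of acetonitrile the calculation finds 8.9 kcal/mol, so that 3.0 kcal/mol lies between the two, outside the margin; with nothing added the gap would be 6.1 kcal/mol.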